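The bonds to be made and broken come straight from the drawing, `COC(OC)[C:2]1([N+:6](=[O:9])[O-:7])CC[CH2:1]1>>COC(OC)[C:2]1=[CH:1]CC1.[N:6](=[O:9])[OH:7]`: H1-O7 forms, while H1-C1 and C2-N6 break. The step drawn here, read from left to right, is a five-centre loss of nitrous acid from a nitroalkane.

What sits at these atoms? The ring of the reactant has four carbon atoms. C2 carries the nitro group and a carbon with two methoxy groups; C1, its neighbour in the ring, gives up H1. O7 is a nitro oxygen, and it takes H1 up. C1-C2 rises to a double bond in `COC(OC)C1=CCC1`, and N6 leaves with both oxygens in `O=NO`.

Several things need checking before any energy is worth asking for. How far apart are the atoms at the saddle point? How far has each bond changed there? How much charge does H1 carry on its way to O7? Does the path stop at an intermediate?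

Start with distances. The reactant side has an H1-C1 distance of 1.10 Å at the reactant end of the path and a C2-N6 distance of 1.52 Å. The optimised saddle point has 1.25 Å for H1-O7 and 1.37 Å for H1-C1 and 2.24 Å for C2-N6 at the transition state. The product side has an H1-O7 distance of 0.99 Å at the product end of the path.

Bonding needs its own measure: the bond orders are of Wiberg's kind, in the IAO basis and the charges are IAO charges, at B3LYP-D3(BJ)/def2-SVP. The saddle point carries H1-O7 with a bond order of 0.43 at the transition state and H1-C1 with a bond order of 0.40, next to C2-N6 with a bond order of 0.21. In the same structure the neighbouring bonds carry C1-C2 with a bond order of 1.39, N6-O7 with a bond order of 1.32 and N6-O9 with a bond order of 1.69.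

How far has each bond come? H1-O7 has made 58% of its change in bond order, H1-C1 has made 58% of its change in bond order and C2-N6 has made 75% of its change in bond order. The three forming and breaking bonds have made 64% of their change in bond order on average, with a synchronicity of 0.91 at the transition state.

And the charge? The calculation places a charge of 0.16 e on H1 at the reactant end of the path beside a charge of 0.29 e on H1 at the transition state. N6 shows a charge of 0.55 e on N6 at the reactant end of the path and a charge of 0.29 e on N6 at the transition state.

Where does this put the transition state, and is there an intermediate? The saddle point is late, and the path has a single stage.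

Only now comes the question of cost. Unless something else is named, barriers are counted from the reactant at its lowest located minimum and given in electronic energy with zero-point energy, in the gas phase, at B3LYP-D3(BJ)/def2-TZVP//B3LYP-D3(BJ)/def2-SVP. The calculation gives a barrier of 40.2 kcal/mol at B3LYP-D3(BJ)/def2-TZVP//B3LYP-D3(BJ)/def2-SVP in the gas phase, in electronic energy with zero-point energy, above the reactant at its lowest located minimum. Where does the step end? The computed step ends with a 20.3 kcal/mol reaction energy at B3LYP-D3(BJ)/def2-TZVP//B3LYP-D3(BJ)/def2-SVP in the gas phase, in electronic energy with zero-point energy, between the separate, relaxed molecules of the two sides.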